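How high is the barrier for this copper step? The partners are a bipyridine copper pyrrolidinone complex and a sulfonyl-bearing aryl iodide: `O=C1C=CC2(C=C1)OCC(=O)N2S(=O)(=O)c1cc[c:1]([I:4])cc1.[Cu:3]<-1(<-[n]2ccccc2-c2cccc[n]21)[N:2]1C(CCC1)=O>>[Cu:3]<-1([N:2]2C(=O)CCC2)([c:1]2ccc(S(N3C4(OCC3=O)C=CC(=O)C=C4)(=O)=O)cc2)(<-[n]2ccccc2-c2[n]1cccc2)[I:4]`. What happens here is the cleavage of an aryl-halogen bond at a neutral copper complex, an oxidative addition. As the drawing has it, Cu3-C1 and Cu3-I4 form, and C1-I4 breaks. Both energies and geometries stem from OrbMol v2, which is a neural network potential. The two drawn molecules form a single complex at the start, and in the starting complex Cu3 bears bipyridine and a deprotonated pyrrolidinone. Bipyridine sits on Cu3 through both of its ring nitrogens, and N2 is the ring nitrogen of the pyrrolidinone, next to its carbonyl carbon. The aryl halide is not yet bound to Cu3 at the start, and its approach is part of the climb. The iodine I4 sits on C1 of a benzene ring, and para to C1 that ring carries a sulfonyl group. The sulfur of this group sits on the nitrogen of a five-membered ring, which shares a carbon with a six-membered dienone. In the end drawing, Cu3 carries N2, C1, I4 and both bipyridine nitrogens.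

The forecaster was given the drawing, the kind of step, the method and a note on the starting form, but no number. The forecaster began with the metal, an electron-rich copper centre with a neutral chelate and a strong anionic nitrogen donor, which pushed electron density onto Cu3 and helped it give up electrons to the aryl iodide. Even so, giving them up looked costly, because the filled d shell holds its electrons tightly, and the forecaster settled on a substantial barrier and a product above the start, unlike the downhill additions seen with palladium. The aryl iodide was taken to help in two ways: the C1-I4 bond was weak, and the sulfonyl group para to C1 withdrew electrons, which lowered the carbon-iodine antibonding orbital and stabilised charge flow from metal to ring. The start was read as a stabilised side-by-side minimum, and none of that attractive contact counted as a gain on the way up, which kept the barrier fairly high. The product was pictured as a crowded copper centre that gained strong bonds to C1 and I4 but lost the aryl iodide bond, which left it above the start. The forecaster reasoned that an uphill step pointed to a late saddle in which Cu3 still held both C1 and I4, with Cu3-C1 nearly formed and C1-I4 well stretched.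

Now the calculation. OrbMol v2 was fitted to ωB97M-V/def2-TZVPD, and a small network trained at that level on similar steps corrected its electronic energies. The complex was taken as a singlet throughout, and zero-point energy is left out of the electronic energies. Barriers are counted from the first minimum, in gas-phase electronic energy. The computation shows a 25.2 kcal/mol barrier. The start is one located arrangement of the partners, in one conformer, which need not be the lowest. On the barrier the forecaster said 25.0 kcal/mol, which is 0.2 kcal/mol too low. The step ends 19.0 kcal/mol above its start, leaving 6.2 kcal/mol for the reverse step. On end minus start the forecaster offered 10.0 kcal/mol, which is 9.0 kcal/mol too low.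

Now to the geometry, bond by bond. At the saddle point C1-I4 measures 2.38 Å; it is 2.09 Å in the reactant form and 3.04 Å in the product form. For C1-I4 at the saddle the guess was 2.40 Å, 0.02 Å too long. Cu3-C1 passes from 2.06 Å at the saddle point to 1.89 Å in the product form, and Cu3-I4 is 2.54 Å at the saddle point and 2.50 Å in the product form. The guess of 2.00 Å for Cu3-C1 in the transition state proved 0.06 Å too short. At the saddle point Cu3-N2 is 1.96 Å, in the product form 1.89 Å. At the transition state the angle C1-Cu3-I4 is 61°, in the product form 87°, and the angle N2-Cu3-C1 is 92° at the saddle and 83° in the product form. The remaining steps of the cycle were left out. At the end of this step one nitrogen of the chelating ligand is held only loosely by copper.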